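What can be read off the drawn reactant `C[O:8][CH:1]1[NH:3][C:7]1(C)O`? It is a three-membered ring of C1, N3 and C7. C1 bears a hydrogen and a methoxy group, whose oxygen is O8. C7 bears a methyl group and a hydroxyl group. N3 carries one hydrogen.

What does the product `[H]/[N:3]=[CH:1]/[C:7](C)(O)[O:8]C` look like? It is an open chain. N3 is drawn with a double bond to C1, and O8 sits on C7, which now has two oxygens and a methyl group beside its bond to C1.

Which bonds must change between the two pictures? The ring bond C7-N3 breaks. The bond C1-O8 breaks. The bond C7-O8 forms. The bond C1-N3 rises to a double bond. The reacting atoms C1, N3, C7 and O8 make a ring of four atoms at the transition state, and the carbon-carbon bond of the old ring stays.

What would one expect from the structures alone? The forecaster reasoned that the lone pair of the hydroxyl group on C7 could support positive charge on that carbon as the ring bond to nitrogen stretches. It reasoned that the small ring should encourage this cleavage further. The ring bond was expected to be substantially broken at the transition state, while the methoxy oxygen was expected to be only partway through its bridging toward C7. The forecaster thought that such a separation of charge should be costly in a medium that gives it no support. It reasoned that moving a methoxy group from one carbon to its neighbour would be a hard motion for a neutral closed-shell molecule.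

How long are the changing bonds at the saddle point? The calculation gives C7-N3 at 2.27 Å and C1-O8 at 1.64 Å and C7-O8 at 2.25 Å at the transition state. On the ring bond: the forecast of 2.15 Å for C7-N3 was 0.12 Å too short, which counts as a hit. On the new bond to oxygen: the forecast of 1.95 Å for C7-O8 was 0.30 Å too short.

How far has each bond come? A word on the measures: the bond orders are of Wiberg's kind, in the IAO basis and the charges are IAO charges, at B3LYP-D3(BJ)/def2-SVP on the data set's geometries. On the breaking ring bond and the breaking bond to oxygen: C7-N3 has made 80% of its change in bond order at the transition state, and C1-O8 has made 40% of its change in bond order. On the forming bond: C7-O8 has made 16% of its change in bond order. On these two bonds at C7: the blind forecast that C7-N3 would be further along than C7-O8 at the transition state holds: at the transition state, C7-N3 is further along than C7-O8.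

What has become of the bond between C1 and N3? The calculation gives a bond order of 1.36 for C1-N3 at the transition state.

Where does the charge sit at the saddle point? The calculation finds 0.40 e on C7 and -0.62 e on N3.

Which side does the saddle point look like? On the whole set of bonds: on average the three forming and breaking bonds stand at 45% of their change in bond order, and the transition state is central.

How high is the barrier? A convention comes before the answer: energies are given in electronic energy at B3LYP-D3/TZVP in the gas phase, unless something else is named, and a barrier is counted from the reactant as the data set optimised it on its own. The RGD1 data set gives the energies, at B3LYP-D3/TZVP; ours, on the set's geometries, are the bond orders and charges, at B3LYP-D3(BJ)/def2-SVP; the set assigned the saddle point to this reaction with a trained classifier, and it reports no path followed from it at a DFT level. The data set lists this step in the opposite direction: the side told here as the reactant is the one that it lists as the product, and the barrier told here is counted from the data set's own energies of the saddle point and of that side. The calculation gives a barrier in electronic energy at B3LYP-D3/TZVP in the gas phase (above the reactant as the data set optimised it on its own) that comes to 45.8 kcal/mol. On this height: the blind forecast of 37.0 kcal/mol for the barrier in electronic energy at B3LYP-D3/TZVP in the gas phase (above the reactant as the data set optimised it on its own) was 8.8 kcal/mol too low.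

How do the two sides compare in energy? The calculation gives a reaction energy of -18.4 kcal/mol in electronic energy at B3LYP-D3/TZVP in the gas phase (between the molecules of the two sides, each as the data set optimised it on its own).

How high is the way back? For the closing of the ring from the open imine the calculation gives a 64.2 kcal/mol reverse barrier in electronic energy at B3LYP-D3/TZVP in the gas phase (above the product as the data set optimised it on its own).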